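Take the step `COC[CH:3]=[CH2:2].Fc1cc(F)cc([C:8](=[O:1])[O:7][OH:5])c1>>COC[C@H:3]1[CH2:2][O:5]1.Fc1cc(F)cc([C:8]([OH:1])=[O:7])c1`. What came first to the forecaster's mind? The forecaster thought that the two meta fluorines on the ring would make O5 more electrophilic and would lower the barrier somewhat.

Before that thought goes further, what does the drawing itself fix? As drawn, from left to right, this step is an epoxidation of an alkene by a peracid (the Prilezhaev reaction). Next, who is who: partner A is `[CH2:2]=[CH:3]COC`, which bears C2 and C3, and partner B is `[O:1]=[C:8]([O:7][OH:5])c1cc(F)cc(F)c1`, which bears O1, O5, O7, C8 and H5. In partner A a double bond joins C2 and C3, and the methoxymethyl group is attached to C3. In partner B, O5 carries H5 and is bonded to O7, while O7 is bonded to C8, which carries O1 as its doubly bonded oxygen. C2-O5 and C3-O5 form. O5-O7 breaks, O5-H5 breaks and H5-O1 forms. C2-C3 drops to a single bond. O7-C8 rises to a double bond and C8-O1 drops to a single bond. The epoxide product carries a three-membered ring of two carbons and one oxygen.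

And what of the other partner's influence on the barrier? The forecaster reasoned that the methoxymethyl group would drain the double bond slightly and would raise the barrier slightly. It reasoned that a monosubstituted terminal alkene would be a middling nucleophile in any case. The forecaster concluded that the barrier should come from balancing these effects.

What shape should the transition state have? The forecaster expected an early transition state, with the forming carbon-oxygen bonds still long and the oxygen-oxygen bond stretched moderately. It reasoned that the approach would be slightly unsymmetrical, with C2 a little closer to O5 than C3. The forecaster concluded that the geometry would lie nearer the reactants than the products.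

All of this needs testing, one item at a time. Is there a saddle point at all, and what kind of path does it sit on? The calculation locates a transition state with a single imaginary frequency of 426i cm-1, and the path runs in one stage.

How long is the contact to the terminal carbon at that point? The optimised structure has C2-O5 measuring 2.05 Å at the transition state. The forecast of 2.02 Å for C2-O5 is 0.03 Å shorter than the calculated value and counts as a hit. Which of the two carbons holds the oxygen closer? C3-O5 at the transition state, 2.12 Å, is longer than C2-O5, 2.05 Å.

Then the peroxide link, the bond that must give way. It comes with O5-O7 measuring 1.42 Å at the reactant end of the path and then shows O5-O7 measuring 1.84 Å at the transition state. The forecast of 1.86 Å for O5-O7 is 0.02 Å longer than the calculated value and counts as a hit. What has H5 done meanwhile? O5-H5 at the transition state, 1.01 Å, is shorter than H5-O1, 1.70 Å.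

Lengths are one scale, and bonds of different kinds are hard to compare on it. A second scale is needed: the charges are IAO charges and the bond orders are of Wiberg's kind, in the IAO basis, at B3LYP-D3(BJ)/def2-SVP. How far has each bond come? C2-O5 has made 36% of its change in bond order at the transition state, and C3-O5 has made 31% of its change in bond order. O5-O7 has made 47% of its change in bond order. For the hydrogen, H5-O1 has made 17% of its change in bond order, and O5-H5 has made 2% of its change in bond order. The forming and breaking bonds show a synchronicity of 0.68 at the transition state. On average the several forming and breaking bonds stand at 27% of their change in bond order at the transition state. The blind forecast that the transition state would be early holds: the transition state is early.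

Where does the hydrogen transfer stand in the sequence? Along the path O5-O7 changes before H5-O1, and along the path H5-O1 and O5-H5 change together. And the bonds around C8, which the drawing also alters? The calculation has an O7-C8 bond order of 1.31 at the transition state and a C8-O1 bond order of 1.56.

Which way has charge moved between the partners? Partner A has given up 0.35 e of charge at the transition state, and partner B has taken up 0.35 e of charge at the transition state. One atom to look at is O7, with a charge of -0.18 e on O7 at the reactant end of the path and then a charge of -0.35 e on O7 at the transition state. Which pairing of frontier orbitals lies closer? The gap from the HOMO of partner B to the LUMO of partner A at B3LYP-D3(BJ)/def2-SVP, 8.0 eV, is larger than the gap from the HOMO of partner A to the LUMO of partner B at B3LYP-D3(BJ)/def2-SVP, 4.6 eV.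

Only now do energies enter, and their terms have to be settled first: barriers are counted from the separated molecules; unless something else is named they are given in electronic energy, in the gas phase, at ωB97M-V/def2-TZVP//B3LYP-D3(BJ)/def2-SVP. What does each partner pay for its shape at the saddle point? The electronic distortion energy of partner A at B3LYP-D3(BJ)/def2-SVP in the gas phase, 1.9 kcal/mol, is smaller than that of partner B, 27.1 kcal/mol. How does that cost stand against what the partners gain from each other? The 1.9 kcal/mol of electronic energy to distort partner A, the 27.1 kcal/mol of electronic energy to distort partner B and the electronic interaction energy of -20.2 kcal/mol between them add up to the barrier of 8.8 kcal/mol in electronic energy above the separated molecules at B3LYP-D3(BJ)/def2-SVP in the gas phase.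

What does the whole step release? The calculation reports a reaction energy of -50.4 kcal/mol in electronic energy between the separate, relaxed molecules of the two sides at ωB97M-V/def2-TZVP//B3LYP-D3(BJ)/def2-SVP in the gas phase.

One height is still open, the one the opening question was after. The calculation puts it as a barrier in electronic energy above the separated molecules at ωB97M-V/def2-TZVP//B3LYP-D3(BJ)/def2-SVP in the gas phase that comes to 20.0 kcal/mol. The blind forecast of 15.0 kcal/mol for the barrier in electronic energy above the separated molecules at ωB97M-V/def2-TZVP//B3LYP-D3(BJ)/def2-SVP in the gas phase lies 5.0 kcal/mol under the calculated value.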